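`c1(cc2c(sc(n2)NC(NCC)=O)c(-c2ncccc2)c1)-c1cn[c:4]([n:8]c1)[N:3]1[CH2:5][CH2:9][C:7]([OH:1])([CH2:2][CH2:6]1)[C:10](=O)O`

Start at the ethyl end. An ethyl group sits on a urea, and the far nitrogen of that urea is bonded to the thiazole carbon of a benzothiazole. The benzene half of that fused system carries a pyridine at one position and a pyrimidine at another. Follow the pyrimidine across to C4, which lies beside ring nitrogen N8 and holds N3. N3 belongs to a piperidine, and walking round it gives C5, C9, C7, C2 and C6, then back to N3. C7, opposite N3, carries both the hydroxyl O1 and the carboxylic acid through C10. Those ring atoms are the moving part. No bond forms or breaks: this is a piperidine ring moving out of its chair. The chair is the one in which O1 on C7 is equatorial and C10 on C7 is axial. Behind the coordinates and energies stands a neural network potential named OrbMol v2. The two minima are a chair and a twist-boat.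

The forecaster began at N3, reasoning that its lone pair was delocalised through C4 into the electron-poor pyrimidine, which would hold the nitrogen almost planar and keep C5 and C6 roughly in the plane of the aryl group. That flattened end of the chair, the forecaster thought, removed some torsional cost, and both the barrier and the twist-boat ought to land slightly below their values in cyclohexane. At C7 the forecaster saw the acid carbon C10 sitting axial against the axial hydrogens on C5 and C6, and judged that twisting would relieve those contacts and pay back part of the usual price of eclipsing. The contact between O1 and the acid carbonyl seemed neutral, as both groups shared C7 and would travel together. The pyrimidine and the distant benzothiazole were treated as spectators, apart from small changes in conjugation if N3 pyramidalised on the way. The top of the climb was pictured as a half-chair-like structure with most ring atoms nearly coplanar, probably around C7 and its neighbours, where eclipsing would involve the substituted centre.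

How far does the ring have to climb? Gas-phase electronic energy is meant, measured from the first minimum, where nothing else is named. The calculation finds a barrier of 9.7 kcal/mol in electronic energy. The path was traced from one initial conformer. For the barrier in electronic energy the forecast came to 9.5 kcal/mol, 0.2 kcal/mol too low. The second minimum sits 2.4 kcal/mol above the first in electronic energy. For end minus start in electronic energy the guess came to 4.5 kcal/mol, 2.1 kcal/mol too high. The same path costs 7.3 kcal/mol in electronic energy for the reverse step. Adding the thermal terms gives a free energy barrier of 9.7 kcal/mol at 298 K (low modes after Grimme). The free energy of the step at 298 K comes to 2.1 kcal/mol. The potential imitates ωB97M-V with def2-TZVPD.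

What does N3 do along the way? At the transition state the angle sum at N3 comes to 359°; it is about 355° in the chair and about 360° in the twist-boat. At the transition state the departure from flat about C4-N3 comes to about 5°. The total pucker of the ring moves from 0.54 Å through 0.52 Å at the saddle to 0.75 Å. Other ways out of this chair, and the other chair, were not computed. Whether this chair is the lower of the two was not computed.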